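Look at `O=[C:8]1[CH2:6]/[C:4](=C\Cc2ccccc2)[O:1]1` and read what is attached to what. You see a four-membered ring made of O1, C4, C6 and C8. C8 carries an oxygen outside the ring by a double bond. C6 is a methylene group sitting between C8 and C4. C4 bears a double bond that points out of the ring to a carbon whose chain ends in a phenyl group. O1 joins C4 to C8.

What has to happen to reach `O=[C:8]=[O:1]` and `[CH2:6]=[C:4]=CCc1ccccc1`? The ring must be cut in two places. C6-C8 breaks, and O1-C4 breaks. C8 leaves with both of its oxygens, and C8-O1 rises to a double bond. C4 keeps its outer double bond, and C6-C4 rises to a double bond, so C4 ends as the middle carbon of a cumulated pair.

Before any numbers, listen to a forecaster who saw only these drawings. The forecaster reasoned that an evenly timed cut of both ring bonds would be orbitally disfavoured, so it expected one bond to loosen well ahead of the other over a single saddle. The forecaster argued that stretching O1-C4 would put negative charge on O1, where it could spread over a unit like a carboxylate, and, mistakenly, that the positive end on C4 would be helped by the neighbouring double bond; that bond is C4's own, so this would be a vinyl cation, whose empty orbital lies at right angles to the π bond. Cutting C6-C8 at the outset would, the forecaster thought, leave a poorly supported methylene anion and an acyl cation. It therefore expected O1-C4 to go before C6-C8, and it expected a path in two stages, carbon-oxygen cleavage and then carbon-carbon cleavage. The forecaster thought that the small ring and the two stable fragments should bring the barrier down, but that cutting a bond to the enol-ester carbon C4 should still be costly. The forecaster judged that the saddle should be central, with one bond largely gone and the other expected to be only partly stretched.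

Now walk the path with me. Two conventions to begin with: unless something else is named, an energy here is an electronic energy at B3LYP-D3(BJ)/def2-SVP in the gas phase, and a barrier is counted from the minimum at the reactant end of the path; and by bond order is meant the Wiberg bond order in the IAO basis, by charge the IAO charge.

Where do the two ring bonds stand on the way up? Keep your eye on both distances: at 26% of the stretch of the path in which the bonds change the electronic energy at B3LYP-D3(BJ)/def2-SVP in the gas phase is 28.6 kcal/mol above the minimum at the reactant end of the path, with C6-C8 at 1.58 Å (bond order 0.87), O1-C4 at 1.84 Å (0.69).

How high is the top? The calculation finds a barrier in electronic energy above the minimum at the reactant end of the path at B3LYP-D3(BJ)/def2-SVP in the gas phase that comes to 47.5 kcal/mol. On the same geometries, the second method yields a barrier in electronic energy above the minimum at the reactant end of the path at ωB97M-V/def2-TZVP//B3LYP-D3(BJ)/def2-SVP in the gas phase that comes to 50.8 kcal/mol. As to that height, the blind forecast of 37.0 kcal/mol for the barrier in electronic energy above the minimum at the reactant end of the path at B3LYP-D3(BJ)/def2-SVP in the gas phase lies 10.5 kcal/mol under the calculated value.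

Where on the path is that top? The transition state lies at 57% of the stretch of the path in which the bonds change. On the character of the saddle, the blind forecast that the transition state would be central does not hold: judged by how far the bond changes have come, the transition state is late.

Which of the two cuts is the further one there? At the transition state, O1-C4 is further along than C6-C8. You can locate each bond's midpoint as well: O1-C4 reaches half of its change at 41% of the stretch of the path in which the bonds change, and C6-C8 reaches half of its change at 61% of that stretch. The blind forecast that O1-C4 would change before C6-C8 along the path holds: along the path C6-C8 lags behind O1-C4.

Does that gap split the path into separate episodes? Regarding the shape of the path, the forecast that the path would run in two stages does not hold: along the path the bonds change in one stage.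

Finally, go beyond the top and look at the two fragments as they part: at 77% of the stretch of the path in which the bonds change the electronic energy at B3LYP-D3(BJ)/def2-SVP in the gas phase is 37.3 kcal/mol above the minimum at the reactant end of the path, with C6-C8 at 2.01 Å (bond order 0.24), O1-C4 at 2.26 Å (0.04).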